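The bonds to make and break can be read straight off the drawing: `C[CH2:9][CH:4]1C[C:3]1(N)[C:1](N)=[CH2:2]>>C/[CH:9]=[CH:4]\C/[C:3](N)=[C:1](/N)[CH3:2]`. C2-H9 forms, while C9-H9 and C3-C4 break. C4-C9 rises to a double bond, C3-C1 rises to a double bond, and C2-C1 drops to a single bond. On the left, H9 is attached to C9, the methylene carbon of the ethyl group; on the right it is attached to C2, the former methylene end of the vinyl group. C3-C4 is a side of the three-membered ring, so the ring opens and an open chain results. The amino groups stay on C1 and C3 on both sides of the drawing.

At the saddle point the reacting atoms form a ring of six atoms. That saddle point and the minima on both sides were optimised at B3LYP-D3(BJ)/def2-SVP. The energies at B3LYP/def2-SVP, M06-2X/def2-TZVP and ωB97M-V/def2-TZVP are single points on those same geometries. Anyone planning this ring opening has two plain questions. What does it cost to get over that saddle point? And what does each change of level do to that cost?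

Barriers are counted from the minimum at the reactant end of the path; unless something else is named they are given in electronic energy, in the gas phase, at B3LYP-D3(BJ)/def2-SVP.

Take the levels one at a time, beginning with the one that shares the basis set of the geometry's own level. In electronic energy in the gas phase, the change from B3LYP-D3(BJ)/def2-SVP to B3LYP/def2-SVP//B3LYP-D3(BJ)/def2-SVP raises the barrier, counted from the minimum at the reactant end of the path, by 1.6 kcal/mol. Next come the two levels that use the other basis set. In electronic energy in the gas phase, the change from B3LYP-D3(BJ)/def2-SVP to M06-2X/def2-TZVP//B3LYP-D3(BJ)/def2-SVP raises the barrier, counted from the minimum at the reactant end of the path, by 7.6 kcal/mol. That leaves one level. In electronic energy in the gas phase, the change from B3LYP-D3(BJ)/def2-SVP to ωB97M-V/def2-TZVP//B3LYP-D3(BJ)/def2-SVP raises the barrier, counted from the minimum at the reactant end of the path, by 8.0 kcal/mol.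

Now the heights themselves, in the same order of levels. On the geometries optimised at B3LYP-D3(BJ)/def2-SVP, the saddle point's and those of the minima on both sides, the barrier in electronic energy above the minimum at the reactant end of the path in the gas phase comes to 33.8 kcal/mol at B3LYP-D3(BJ)/def2-SVP, 35.4 kcal/mol at B3LYP/def2-SVP, 41.3 kcal/mol at M06-2X/def2-TZVP and 41.7 kcal/mol at ωB97M-V/def2-TZVP.

What separates the ring compound from the open chain, with its two double bonds in place of one? The calculation assigns this step a reaction energy of -5.8 kcal/mol in electronic energy between the minima at the two ends of the path at B3LYP-D3(BJ)/def2-SVP in the gas phase. Beside it stands a reaction energy of -6.6 kcal/mol in electronic energy between the minima at the two ends of the path at B3LYP/def2-SVP//B3LYP-D3(BJ)/def2-SVP in the gas phase. Next comes a reaction energy of -3.1 kcal/mol in electronic energy between the minima at the two ends of the path at M06-2X/def2-TZVP//B3LYP-D3(BJ)/def2-SVP in the gas phase. The remaining number is a reaction energy of -3.7 kcal/mol in electronic energy between the minima at the two ends of the path at ωB97M-V/def2-TZVP//B3LYP-D3(BJ)/def2-SVP in the gas phase.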